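`Cl[C:6]1=[CH:3][CH:9]=[CH:5]C1.C=C[CH:2]=[O:7]>>C=C[C@@H:2]1[C@:6]2(Cl)C[C@@H:5]([CH:9]=[CH:3]2)[O:7]1`

Of the aldehyde carbon and the aldehyde oxygen, of the chlorine-bearing ring carbon and the unsubstituted far end of the diene, whose charge turns furthest toward negative on the way to the transition state?

As drawn, a five-membered ring with two conjugated double bonds and a chlorine at one diene end meets an aldehyde that bears a vinyl group. C6-C2 forms and C5-O7 forms, and a bicyclic ether with an oxygen-containing bridge results.

Partner A is `Cl[C:6]1=[CH:3][CH:9]=[CH:5]C1`, which bears C3, C5, C6 and C9, and partner B is `C=C[CH:2]=[O:7]`, which bears C2 and O7.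

The aldehyde group lies next to the ring diene from the start: at the reactant end of the path the two partners lie side by side in one complex.

Atom by atom, the IAO charge, at B3LYP-D3(BJ)/def2-SVP, in e at the reactant end of the path, then at the transition state, then at the product end: C6 -0.02, -0.03, 0.02; C3 -0.17, -0.12, -0.14; C9 -0.15, -0.17, -0.16; C5 -0.14, 0.03, 0.08; C2 0.26, 0.13, 0.09; O7 -0.39, -0.44, -0.41.

C2 is the aldehyde carbon, placed between the vinyl group and O7, and among the labelled atoms C2 has become more negative by 0.13 e on the way to the transition state, more than any other.

C5 is the diene end that bears a hydrogen and adjoins the ring methylene group; on the way to the transition state C5 has become more positive by 0.17 e: the largest such shift among the labelled atoms.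

For the chlorinated ring counted with all its atoms, partner A as a whole bears a net charge of +0.22 e at the transition state: it has given up that much negative charge to the other partner.

Once more in the order reactant end of the path, transition state, product end, the bonds that change have these Wiberg orders (IAO basis, at B3LYP-D3(BJ)/def2-SVP): C6-C2 0.00, 0.43, 0.92; C5-O7 0.00, 0.46, 0.91; C3-C9 1.12, 1.51, 1.89; C6-C3 1.75, 1.30, 1.00; C9-C5 1.81, 1.31, 1.00; C2-O7 1.86, 1.33, 0.95.

C5-O7 makes up 53% of the stretching of the two forming bonds in the transition state's imaginary mode (538i cm-1): the largest share.

Added up over the changing bonds that end at one atom, the Wiberg orders at the reactant end of the path, at the transition state and at the product end come to: C2 (C6-C2 and C2-O7): 1.86, 1.76, 1.87, lowest at the transition state; C5 (C5-O7 and C9-C5): 1.81, 1.77, 1.91, at the transition state neither lowest nor highest by as much as 0.10.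

The reacting atoms form a ring of six at the exo transition state, and reaching it with C6-C2 and C5-O7 costs, in the calculation, a 22.8 kcal/mol barrier in electronic energy above the separated molecules at ωB97M-V/def2-TZVP//B3LYP-D3(BJ)/def2-SVP in the gas phase.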